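What is the barrier of this step, and how far does its value depend on the kind of energy quoted?

In the five-membered ring of `C[C:9]1=[CH:3]C[CH:1]=[CH:7]1`, a methyl group sits on C9, next to the reacting carbon C3, and a methylene group links C3 to the other reacting carbon, C1. In `C1COC([CH:5]=[O:2])O1`, a five-membered ring with two oxygen atoms sits on the carbonyl carbon C5. The step as drawn is `C[C:9]1=[CH:3]C[CH:1]=[CH:7]1.C1COC([CH:5]=[O:2])O1>>C[C:9]1=[CH:7][C@@H:1]2C[C@H:3]1[C@H:5](C1OCCO1)[O:2]2`. Two bonds form, C3-C5 and C1-O2. C5-O2, C3-C9 and C7-C1 each drop to a single bond, and C9-C7 rises to a double bond. The step drawn here, read from left to right, is a hetero-Diels-Alder reaction of a diene with a heterodienophile. The reacting atoms form a ring of six atoms in the endo transition state.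

The forecaster judged the carbonyl group at C5 weakly activated. It reasoned that the oxygens of the attached ring withdraw only by induction. The methyl group on C9 would raise the energy of the diene. The forecaster expected the barrier of an uncatalysed, poorly activated reaction. For the reaction energy, it reasoned that two pi bonds are traded for two sigma bonds. The forecaster argued that a carbonyl pi bond is stronger than an alkene pi bond. The new carbon-oxygen bond would give back less than a carbon-carbon bond. The step should be clearly downhill, yet it should be less so than an all-carbon reaction of this kind.

The setting, unless another is named: electronic energy, ωB97M-V/def2-TZVP//B3LYP-D3(BJ)/def2-SVP, the gas phase, with a barrier measured from the separated molecules. The calculation places the saddle point at a barrier of 12.2 kcal/mol at ωB97M-V/def2-TZVP//B3LYP-D3(BJ)/def2-SVP in the gas phase, in electronic energy, above the separated molecules. The blind forecast of 21.0 kcal/mol for the barrier in electronic energy above the separated molecules at ωB97M-V/def2-TZVP//B3LYP-D3(BJ)/def2-SVP in the gas phase turned out 8.8 kcal/mol too high.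

Next comes a barrier of 14.7 kcal/mol at ωB97M-V/def2-TZVP//B3LYP-D3(BJ)/def2-SVP in the gas phase, in electronic energy with zero-point energy, above the separated molecules. Enthalpy gives a barrier of 13.8 kcal/mol at ωB97M-V/def2-TZVP//B3LYP-D3(BJ)/def2-SVP in the gas phase, in enthalpy, above the separated molecules. The harmonic free energy gives a barrier of 28.6 kcal/mol at ωB97M-V/def2-TZVP//B3LYP-D3(BJ)/def2-SVP in the gas phase, in free energy (harmonic, 1 atm), above the separated molecules. Going from electronic energy to free energy (harmonic, 1 atm) at B3LYP-D3(BJ)/def2-SVP in the gas phase raises the barrier, counted from the separated molecules, by 16.4 kcal/mol.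

The treatment of low modes after Grimme gives each vibration an entropy between that of a harmonic oscillator and that of a free rotor, the closer to the rotor the softer the vibration, while zero-point energy and enthalpy stay harmonic. With it comes a barrier of 28.8 kcal/mol at ωB97M-V/def2-TZVP//B3LYP-D3(BJ)/def2-SVP in the gas phase, in free energy (low modes after Grimme, 1 atm), above the separated molecules. The molar standard state brings a barrier of 26.7 kcal/mol at ωB97M-V/def2-TZVP//B3LYP-D3(BJ)/def2-SVP in the gas phase, in free energy (harmonic, 1 M), above the separated molecules. Combined with the low modes after Grimme, it brings a barrier of 26.9 kcal/mol at ωB97M-V/def2-TZVP//B3LYP-D3(BJ)/def2-SVP in the gas phase, in free energy (low modes after Grimme, 1 M), above the separated molecules.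

The path ends with a reaction energy of -11.6 kcal/mol at ωB97M-V/def2-TZVP//B3LYP-D3(BJ)/def2-SVP in the gas phase, in electronic energy, between the minima at the two ends of the path. The calculation also yields a reaction energy of -8.3 kcal/mol at B3LYP-D3(BJ)/def2-SVP in the gas phase, in electronic energy, between the minima at the two ends of the path. The step also has a reaction energy of -17.7 kcal/mol at ωB97M-V/def2-TZVP//B3LYP-D3(BJ)/def2-SVP in the gas phase, in electronic energy, between the separate, relaxed molecules of the two sides. The blind forecast of -13.0 kcal/mol for the reaction energy in electronic energy between the separate, relaxed molecules of the two sides at ωB97M-V/def2-TZVP//B3LYP-D3(BJ)/def2-SVP in the gas phase turned out 4.7 kcal/mol too high.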